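What sits at the reacting atoms of `COC(=O)[CH-:9][S@+:6](C)[CH2:7][C:3](Cl)=[CH2:1]`? C9 carries the methyl ester group, one hydrogen and a formal negative charge, and it is bonded to S6. S6 carries a methyl group and a formal positive charge, and it is drawn as a stereocentre. Its third substituent is the methylene carbon C7. C7 is bonded to C3, C3 bears the chlorine atom, and C3 is doubly bonded to the terminal methylene carbon C1.

What does the drawn reaction make of this molecule? As drawn, the reaction is `COC(=O)[CH-:9][S@+:6](C)[CH2:7][C:3](Cl)=[CH2:1]>>COC(=O)[C@@H:9]([CH2:1][C:3](Cl)=[CH2:7])[S:6]C`. The step drawn here, read from left to right, is a [2,3]-sigmatropic rearrangement of an allylic sulfonium or ammonium ylide.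

Which bonds change, and between which atoms? Four bonds are involved. C1-C9 forms, which joins the carbon bearing the ester group to the far end of the chlorinated three-carbon chain. C7-S6 breaks, which detaches that chain from sulfur at its other end. C3-C7 rises to a double bond, and C1-C3 drops to a single bond.

What is new in the product `[CH2:7]=[C:3](Cl)[CH2:1][C@@H:9]([S:6]C)C(=O)OC`? C9 is now a drawn stereocentre with four different substituents: the hydrogen, the ester group, the methylthio group and the methylene carbon C1. S6 is a neutral sulfur with two carbon substituents, its methyl group and C9, and the formal charges of the reactant are gone. C3 still bears the chlorine atom, and the terminal methylene carbon of the product is C7.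

Both barriers are electronic energies in the gas phase, counted from the reactant at its lowest located minimum, on geometries from B3LYP-D3(BJ)/def2-SVP. This step's barrier reads 7.8 kcal/mol at B3LYP-D3(BJ)/def2-SVP and 9.8 kcal/mol at B3LYP-D3(BJ)/def2-TZVP, a move by +2.0 kcal/mol. In its class, 31 steps computed alike, the same change comes to +1.7 kcal/mol in the median and to between -0.1 kcal/mol and +2.3 kcal/mol in eight of ten: this step lies inside that span. Add the class's median to a barrier at B3LYP-D3(BJ)/def2-SVP: in eight of ten or more of these steps the sum lay within 1.8 kcal/mol of the barrier at B3LYP-D3(BJ)/def2-TZVP; on a next step of the class allow for as much. For this step the sum is 9.5 kcal/mol and the barrier at B3LYP-D3(BJ)/def2-TZVP 9.8 kcal/mol: 0.3 kcal/mol apart, within the allowance; with nothing added the two barriers lie 2.0 kcal/mol apart; this step is one of the 31 steps counted.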